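I keep seeing different numbers for the barrier of `C/[CH:6]=[N+:4]1\CCC(=O)[N-:9]1.N#CC[N:7]=[CH2:3]>>C[C@H:6]1[N:4]2CCC(=O)[N:9]2[CH2:3][N:7]1CC#N`: which one is the barrier?

Let us begin with the bonds. Two bonds form: C6-N7 and N9-C3. C6-N4 drops to a single bond, and N7-C3 drops to a single bond. C6 is the carbon with the methyl group, N7 is the imine nitrogen with the cyanomethyl group, and N4 and N9 stay bonded to each other. As drawn, N4 carries the positive formal charge and N9 the negative one, and both are neutral in the product. C6, N4, N9, C3 and N7 end up in one new ring. As drawn, from left to right, this step is a 1,3-dipolar cycloaddition of an azomethine imine to an imine. The transition state between the two ends has the exo shape, and every barrier below belongs to that one structure.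

What, then, are we asking of it? Which kind of energy do we take, and from which starting point do we count?

Let us settle a convention: unless something else is named, barriers are counted from the separated molecules and given in electronic energy, in the gas phase, at ωB97M-V/def2-TZVP//B3LYP-D3(BJ)/def2-SVP. The saddle point then has a barrier that comes to 2.7 kcal/mol in electronic energy above the separated molecules at ωB97M-V/def2-TZVP//B3LYP-D3(BJ)/def2-SVP in the gas phase.

Now we go from one kind of energy to the next. Zero-point energy is the vibrational energy that a molecule keeps even in its lowest state, and bare electronic energy leaves it out. With that term in place, the step has a barrier that comes to 5.0 kcal/mol in electronic energy with zero-point energy above the separated molecules at ωB97M-V/def2-TZVP//B3LYP-D3(BJ)/def2-SVP in the gas phase. Enthalpy is the next kind, and the step shows a barrier that comes to 4.0 kcal/mol in enthalpy above the separated molecules at ωB97M-V/def2-TZVP//B3LYP-D3(BJ)/def2-SVP in the gas phase. Free energy comes after that, with a barrier that comes to 18.9 kcal/mol in free energy (harmonic, 1 atm) above the separated molecules at ωB97M-V/def2-TZVP//B3LYP-D3(BJ)/def2-SVP in the gas phase for this step. Changing the treatment of the low modes gives a barrier that comes to 19.0 kcal/mol in free energy (low modes after Grimme, 1 atm) above the separated molecules at ωB97M-V/def2-TZVP//B3LYP-D3(BJ)/def2-SVP in the gas phase. Changing the standard state gives a barrier that comes to 17.0 kcal/mol in free energy (harmonic, 1 M) above the separated molecules at ωB97M-V/def2-TZVP//B3LYP-D3(BJ)/def2-SVP in the gas phase. Changing both gives a barrier that comes to 17.1 kcal/mol in free energy (low modes after Grimme, 1 M) above the separated molecules at ωB97M-V/def2-TZVP//B3LYP-D3(BJ)/def2-SVP in the gas phase.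

Up to here, every count began at the separated molecules. The two partners can also sit together as a complex, and that minimum is a second starting point. From there the step has a barrier that comes to 17.8 kcal/mol in electronic energy above the complex of the two partners at ωB97M-V/def2-TZVP//B3LYP-D3(BJ)/def2-SVP in the gas phase. The same complex, taken as zero for the free energy, gives a barrier that comes to 21.7 kcal/mol in free energy (harmonic, 1 atm) above the complex of the two partners at ωB97M-V/def2-TZVP//B3LYP-D3(BJ)/def2-SVP in the gas phase. How far apart do the two zeros lie? Counted from the complex of the two partners the barrier in electronic energy at B3LYP-D3(BJ)/def2-SVP in the gas phase is 16.5 kcal/mol higher than counted from the separated molecules. The depth of the complex is no sharp number here: in a double-zeta basis close partners borrow each other's basis functions, and that lowers both the complex and the transition state by a few kcal/mol against the separated molecules.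

Where does the step lead? The path has a -17.9 kcal/mol reaction energy in electronic energy between the minima at the two ends of the path at B3LYP-D3(BJ)/def2-SVP in the gas phase. The step ends with a -21.8 kcal/mol reaction energy in electronic energy between the minima at the two ends of the path at ωB97M-V/def2-TZVP//B3LYP-D3(BJ)/def2-SVP in the gas phase.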